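A: One bond to make and one to break in `C/[CH:8]=[CH:9]\[CH2:4][O:3]/[CH:7]=[CH:6]/C1CC1>>C[C@@H:8]([CH:9]=[CH2:4])[C@@H:6](C1CC1)[CH:7]=[O:3]`: C6-C8 forms and O3-C4 breaks.

B: Where do those atoms sit in the reactant?

A: The reactant is an allyl vinyl ether, and this step is a Claisen rearrangement. O3 carries two carbon arms. One arm starts at C4, a methylene group joined to C9, and C9 is double-bonded to C8, which bears the methyl group. The other arm starts at C7, which is double-bonded to C6, and C6 bears the cyclopropyl group.

B: So C6 and C8 are the two ends of one chain?

A: Yes. Counting from C6 through C7, O3, C4 and C9 to C8 gives a chain of six atoms, and its two ends are the carbons that join.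

B: The reactant has two double bonds, at C6-C7 and C9-C8. What becomes of them?

A: C6-C7 drops to a single bond, and C9-C8 drops to a single bond. C7-O3 rises to a double bond, and C4-C9 rises to a double bond.

B: What does the product look like, then?

A: C7 and O3 make up an aldehyde group on C6. C9 and C4 make up a vinyl group on C8. The new bond C6-C8 links the carbon with the cyclopropyl group to the carbon with the methyl group.

B: And the substituents themselves?

A: The methyl group and the cyclopropyl ring of three carbons stay as drawn on both sides of the arrow. C6 and C8 both become stereocentres, each drawn with a defined configuration.

B: What shape do the reacting atoms take at the transition state?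

A: In the calculation they form a ring of six atoms at the saddle point, in a boat shape.

B: Each number in a solvent rests on single points at the gas-phase geometries, in electronic energy at B3LYP-D3(BJ)/def2-SVP, and is set against the gas phase; the barrier is counted from the minimum at the reactant end of the path; up to 0.5 kcal/mol counts as about the same.

A: The calculation finds a barrier of 29.0 kcal/mol in the gas phase.

B: For acetonitrile, the conductor-like model lowers the barrier by 1.9 kcal/mol; SMD lowers it by 0.7 kcal/mol.

A: For toluene, the conductor-like model lowers the barrier by 1.0 kcal/mol; SMD lowers it by 0.1 kcal/mol: the second counts as about the same as in the gas phase.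

B: Of the two solvents in the conductor-like model, acetonitrile gives the lower barrier, by 0.9 kcal/mol.

A: Charges are IAO charges.

B: The labelled atoms are C4, O3, C6, C7, C8 and C9 as drawn: at them C6-C8 forms, O3-C4 breaks, C7-O3 and C4-C9 each rise to a double bond, and C6-C7 and C9-C8 each drop to a single bond.

A: The labelled atoms bear 0.23 e more charge, whatever its sign, at the transition state than at the reactant end of the path. Take 100 steps computed alike whose labelled atoms bear over 0.10 e more charge, signs aside, at the transition state: acetonitrile in the conductor-like model lowers the barrier in 64 of them, leaves it about the same in 20 and raises it in 16; this step is among the 64 with the lower barrier; in SMD acetonitrile lowers this step's barrier.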